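Student: How high is the barrier for the boat rearrangement of this allyl vinyl ether, and what does its transition state look like?

Tutor: Let me begin with what a forecaster who saw only the structures thought on looking at them. The forecaster reasoned that this would be a pericyclic shift running through a cyclic arrangement of the reacting atoms. The forecaster thought that a boat would give up some of the orbital interaction available to a chair, and that the barrier should stand above a chair's for that reason. It reasoned further that the aryl ring would be conjugated with the neighbouring double bond in the reactant but not in the product, so the driving force should be reduced and the barrier should be pushed up again. The forecaster judged the chloro substituent to be mostly a spectator. For the geometry, the forecaster argued that the aryl ring could support developing radical or cationic character on the carbon that bears it. It thought that the ether oxygen would push the breaking bond along, so that the carbon-oxygen distance should be stretched while the new carbon-carbon contact should still be long. Overall, the forecaster pictured a saddle point about midway between the two ends.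

Now to the structures themselves, which anyone can read. The reactant is `Clc1cccc(/[CH:5]=[CH:1]/[CH2:6][O:3][CH:2]=[CH2:4])c1` and the product is `Clc1cccc([C@@H:5]([CH2:4][CH:2]=[O:3])[CH:1]=[CH2:6])c1`. The aryl ring sits on C5. C4, the methylene end of the vinyl ether, is where the new bond starts: C4-C5 forms. On the other side of the chain, O3-C6 breaks. C2-O3 rises to a double bond, which makes the aldehyde, and C6-C1 rises to a double bond, which makes the vinyl group of the product. C4-C2 drops to a single bond, and C1-C5 drops to a single bond. The atoms C1, C2, O3, C4, C5 and C6 form the ring of six atoms at the transition state, and its shape is a boat.

Take the geometry of that saddle point one bond at a time. The optimised structure has C4-C5 measuring 2.46 Å at the transition state, against C4-C5 measuring 1.55 Å at the product end of the path. On this distance, the blind forecast of 2.35 Å for C4-C5 at the transition state came out 0.11 Å too short, which counts as a hit. The ether bond starts with O3-C6 measuring 1.42 Å at the reactant end of the path, and the calculation finds O3-C6 measuring 2.05 Å at the transition state. The forecast of 1.93 Å for O3-C6 came out 0.12 Å too short, which counts as a hit. The saddle point carries a single imaginary frequency of 370i cm-1, and of the stretching of the two forming and breaking bonds in the imaginary mode, O3-C6 makes up 61%.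

Lengths alone do not tell how far each bond has come, and for that we turn to bond orders. A word on definitions: charges are IAO charges and bond orders are Wiberg bond orders in the IAO basis, at B3LYP-D3(BJ)/def2-SVP. At the saddle point there is a bond order of 0.27 for C4-C5 at the transition state and a bond order of 0.33 for O3-C6. Counted as progress, C4-C5 has made 27% of its change in bond order, while O3-C6 has made 65% of its change in bond order. The four bonds that only change their order show a bond order of 1.45 for C2-O3, a bond order of 1.47 for C6-C1 and a bond order of 1.50 for C4-C2, and finally a bond order of 1.44 for C1-C5. As for the sequence, along the path C4-C5 lags behind O3-C6, and the path runs in one stage. The two main bonds can also be averaged: on average the two forming and breaking bonds stand at 46% of their change in bond order at the transition state. Regarding where the saddle point lies along the way, the blind forecast that the transition state would be central holds: this is a central transition state.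

That leaves your question about the height. First the convention: energies are given in electronic energy at ωB97M-V/def2-TZVP//B3LYP-D3(BJ)/def2-SVP in the gas phase, unless something else is named, and a barrier is counted from the minimum at the reactant end of the path. The product end of the path comes with a reaction energy in electronic energy between the minima at the two ends of the path at ωB97M-V/def2-TZVP//B3LYP-D3(BJ)/def2-SVP in the gas phase that comes to -13.5 kcal/mol. The answer for the climb depends on the functional, and I will give you two of them. One functional gives a barrier of 30.6 kcal/mol in electronic energy above the minimum at the reactant end of the path at B3LYP-D3(BJ)/def2-SVP in the gas phase. The reference method yields a barrier of 37.1 kcal/mol in electronic energy above the minimum at the reactant end of the path at ωB97M-V/def2-TZVP//B3LYP-D3(BJ)/def2-SVP in the gas phase. Against this last value, the blind forecast of 32.0 kcal/mol for the barrier in electronic energy above the minimum at the reactant end of the path at ωB97M-V/def2-TZVP//B3LYP-D3(BJ)/def2-SVP in the gas phase came out 5.1 kcal/mol too low.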